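In `COC[C:6]#[N+:8][CH-:5][C:4](C1CC1)=[O:1]>>COC[c:6]1[n:8][cH:5][c:4](C2CC2)[o:1]1` one bond has to form, C6-O1, and none is drawn as breaking. C4-O1, double on the left, C5-C4, single on the left, and C6-N8, triple on the left, all stand in the ring on the right.

As drawn, from left to right, this step is a ring closure of a C-acyl nitrile ylide to an oxazole.

What sits on the reacting atoms? C6 carries a methoxymethyl group, C4 a cyclopropyl group, and C5 a single hydrogen. C5 lies between C4 and N8, and the formal charges stand on these neighbours: plus on N8, minus on C5. The chain on the left is open, and the product holds a five-membered ring.

To close that ring, the carbonyl oxygen has to reach the carbon of the triple bond. How close have the two come at the saddle point? The optimised structure there has C6-O1 at 2.40 Å at the transition state, against C6-O1 at 1.37 Å at the product end of the path.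

By bond order is meant the Wiberg bond order in the IAO basis, by charge the IAO charge. How far has the new bond come at this point, and how much of the triple bond and of the carbonyl double bond is left? C6-O1 stands at 13% of its change in bond order at the transition state, with a C6-O1 bond order of 0.20. Elsewhere in the closing chain, the structure shows a C5-C4 bond order of 1.21, a C6-N8 bond order of 2.13 and a C4-O1 bond order of 1.58.

Which of the two joining atoms changes its charge on the way to this structure? The oxygen holds -0.49 e on O1 at the reactant end of the path and -0.49 e on O1 at the transition state. The carbon it attacks holds 0.02 e on C6 at the reactant end of the path and 0.12 e on C6 at the transition state.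

Where does the transition state lie between the two ends of the path? The saddle point is early.

How high is the climb to it, and where does the step end? Energies are given in electronic energy with zero-point energy at B3LYP-D3(BJ)/def2-SVP in the gas phase and a barrier is counted from the minimum at the reactant end of the path, unless something else is named. The climb comes out as a 3.2 kcal/mol barrier in electronic energy with zero-point energy above the minimum at the reactant end of the path at B3LYP-D3(BJ)/def2-SVP in the gas phase. The oxazole ring then stands at the end of the step, with a reaction energy of -31.3 kcal/mol in electronic energy with zero-point energy between the minima at the two ends of the path at B3LYP-D3(BJ)/def2-SVP in the gas phase. B3LYP-D3(BJ)/def2-SVP puts this step's reaction energy too high: on the same geometries ωB97M-V/def2-TZVP gives -39.7 kcal/mol with zero-point energy.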